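`[CH2:3]1[CH:4]([CH2:6][CH2:8][N:5]([CH2:2]1)/[C:9](=N\O)[NH2:1])[CH2:7]NC([C@@H]1CC[C@H]2CN(CC(=O)N21)S(CC(c1ccccc1)c1ccccc1)(=O)=O)=O`

Rings first: this molecule has a piperidine at one end and, at the other, a pyrrolidine sharing a bond with a piperazinone, and the link between them is a methylene, C7, followed by an amide. Have a look: `[CH2:3]1[CH:4]([CH2:6][CH2:8][N:5]([CH2:2]1)/[C:9](=N\O)[NH2:1])[CH2:7]NC([C@@H]1CC[C@H]2CN(CC(=O)N21)S(CC(c1ccccc1)c1ccccc1)(=O)=O)=O`. A sulfonyl group on the piperazinone nitrogen leads through a methylene to a carbon holding a pair of phenyl rings. I want to talk about the piperidine. The motion is a piperidine ring passing out of its chair. Its atoms run C2-C3-C4-C6-C8-N5, with C4 and N5 opposite each other across the ring and both carrying a substituent. C4 holds C7 and the whole amide arm, while N5 holds C9, the amidoxime carbon, which bears an amino group at N1 and an oxime arm. The other ring atoms are plain methylenes. The origin of both geometries and energies is a neural network potential, OrbMol v2. The drawing leaves several things open. Which way does C7 point in the starting chair? Where does the folding ring come to rest? Does the ring pucker deepen along the way? Does N5 stay flat, and how far does the amidoxime tilt about C9-N5? Take the start first. In the chair, C7 on C4 is axial. The path starts from this chair, which need not be the lower one. The ring begins as a chair and finishes as a twist-boat. The potential was fitted to ωB97M-V/def2-TZVPD. Now the shape along the path. The total pucker of the ring goes from 0.54 Å in the chair to 0.57 Å at the saddle and to 0.77 Å in the twist-boat. The total of the bond angles around N5 moves from about 360° through 353° at the saddle to about 360°. At the saddle point the tilt about C9-N5, counted from flat, comes to about 10°. Then the energies. Gas-phase electronic energy is meant, measured from the starting form. The ring makes a climb of 9.1 kcal/mol to the saddle point. The barrier rests on one starting conformer. The end lies 2.7 kcal/mol above the start, and from the twist-boat the ring faces 6.4 kcal/mol for the reverse step. The other chair lies beyond this step and was not computed.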